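Two bonds have to form in `C[O:1][C:2]Cl.Brc1ccc([SiH3:3])cc1>>C[O:1][C@@H:2](Cl)[SiH2:3]c1ccc(Br)cc1`, C2-Si3 and C2-H3, and one has to break, Si3-H3. The step drawn here, read from left to right, is an insertion of a singlet carbene into the Si-H bond of a hydrosilane. Partner A is `C[O:1][C:2]Cl`, which bears O1 and C2, and partner B is `[SiH3:3]c1ccc(Br)cc1`, which bears Si3 and H3. In partner A, C2 carries the methoxy oxygen O1 and a chlorine atom; in partner B, Si3 carries H3, two other hydrogens and a benzene ring with bromine para to the silicon. Both new bonds end on C2, so in the product this carbon bears O1, chlorine, Si3 and H3. The drawing leaves several questions open. Does the path pass through an intermediate? What are the distances among C2, Si3 and H3 at the saddle point, and where does that point lie between the two ends of the path?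

The path runs in one stage, and its transition state has a single imaginary frequency of 623i cm-1. What moves in that mode? Si3-H3 makes up 78% of the stretching of the three forming and breaking bonds in the imaginary mode, and C2-H3 makes up 21% of the stretching of the three forming and breaking bonds in the imaginary mode. The optimised saddle point has C2-Si3 at 2.87 Å and C2-H3 at 1.22 Å and Si3-H3 at 1.92 Å at the transition state. The points of comparison are Si3-H3 at 1.49 Å at the reactant end of the path, C2-Si3 at 1.93 Å at the product end of the path and C2-H3 at 1.10 Å.

Charges are IAO charges and bond orders are Wiberg bond orders in the IAO basis, at B3LYP-D3(BJ)/def2-SVP. How far has each bond come? C2-Si3 has made 54% of its change in bond order at the transition state, and C2-H3 has made 71% of its change in bond order. At the transition state, C2-Si3 is less advanced than C2-H3. On average the three forming and breaking bonds stand at 65% of their change in bond order at the transition state, and this is a late transition state. Which partner gives electrons? Partner B has given up 0.12 e of charge at the transition state, and partner A has taken up 0.12 e of charge at the transition state. The migrating hydrogen has a charge of -0.12 e on H3 at the reactant end of the path beside a charge of 0.09 e on H3 at the transition state. The carbene carbon has a charge of 0.02 e on C2 at the reactant end of the path beside a charge of -0.05 e on C2 at the transition state.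

How high is the climb to this structure, and where does the step end? The setting, unless another is named: free energy (harmonic, 1 M), ωB97X-D/def2-TZVP//B3LYP-D3(BJ)/def2-SVP, the gas phase, with a barrier measured from the complex of the two partners. The calculation gives a 23.2 kcal/mol barrier in free energy (harmonic, 1 M) above the complex of the two partners at ωB97X-D/def2-TZVP//B3LYP-D3(BJ)/def2-SVP in the gas phase. The step closes with a -49.3 kcal/mol reaction energy in free energy (harmonic, 1 M) between the minima at the two ends of the path at ωB97X-D/def2-TZVP//B3LYP-D3(BJ)/def2-SVP in the gas phase.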